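Both reactions start from the same diene, `C=C/C=C/C`, and in both the carbon-oxygen double bond of an aldehyde adds across the ends of that diene. Drawn with labels, the step of the dimethylcarbamoyl member is `C/[CH:8]=[CH:4]/[CH:1]=[CH2:9].CN(C)C(=O)C[CH:5]=[O:6]>>CN(C)C(=O)C[C@H:5]1[CH2:9][CH:1]=[CH:4][C@H:8](C)[O:6]1`. C9 and C8 are the ends of the diene, while C5 and O6 are the carbon and oxygen of the aldehyde. Two bonds form, C9-C5 and C8-O6, and a ring closes. C5-O6, C1-C9 and C4-C8 drop to single bonds, and C1-C4 rises to a double bond. The reacting atoms carry the same labels in the other member.

What differs? One aldehyde is `CN(C)C(=O)C[CH:5]=[O:6]`, with the dimethylcarbamoyl group, and the other is `[O:6]=[CH:5]Cc1ccc(F)cc1`, with the 4-fluorophenyl group. Each group stands on the methylene carbon joined to C5. The change sits further off: C5 gains a bond, the methylene gains none, and the group is attached beyond C5 through that methylene. Three questions are open. What happens to the barrier? What happens to the two new bonds at the transition state? What happens at the end of the step?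

The barrier comes up for answer now. Here the level is ωB97M-V/def2-TZVP//B3LYP-D3(BJ)/def2-SVP in the gas phase, energies are told in electronic energy and a barrier is measured from the separated molecules, save where something else is named. Between the two aldehydes, going from the dimethylcarbamoyl member to the 4-fluorophenyl member raises the barrier in electronic energy above the separated molecules at ωB97M-V/def2-TZVP//B3LYP-D3(BJ)/def2-SVP in the gas phase by 1.2 kcal/mol, from 20.2 kcal/mol to 21.4 kcal/mol.

What do the transition states look like? In each member the reacting atoms form a ring of six atoms, and the shape is exo. By bond order is meant the Wiberg bond order in the IAO basis, by charge the IAO charge, at B3LYP-D3(BJ)/def2-SVP. The methylene carbon that bears the group is joined to C5. The bond to take up is C9-C5, and then C8-O6. How long is each of them, and what charge sits on the atoms they join? The two members are about the same in the C9-C5 distance, the C8-O6 distance, the charge on C9, the charge on C8, the charge on C5 and the charge on O6, all at the transition state.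

Which of the two bonds has come further in the dimethylcarbamoyl member? The calculation finds that C9-C5 is further along than C8-O6 at the transition state of the dimethylcarbamoyl member.

Where on the path does the saddle point stand? For this question, the transition state is central in both members.

Where does the step end? With the ring closed, the reaction energy in electronic energy between the separate, relaxed molecules of the two sides at ωB97M-V/def2-TZVP//B3LYP-D3(BJ)/def2-SVP in the gas phase for the dimethylcarbamoyl member, -28.8 kcal/mol, and that for the 4-fluorophenyl member, -28.9 kcal/mol, are about the same.

And how do the two barriers stand where the geometries were optimised? The barrier in electronic energy above the separated molecules at B3LYP-D3(BJ)/def2-SVP in the gas phase for the dimethylcarbamoyl member, 14.1 kcal/mol, is lower than that for the 4-fluorophenyl member, 15.5 kcal/mol.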